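`C[C:8]#[N+:2][CH-:5]/[C:6](C)=[N:4]/c1cccc(C#N)c1`

A methyl group sits on C8 and a second methyl group on C6, one hydrogen sits on C5, and N4 carries a phenyl ring with a cyano group meta to N4; the reactant `C[C:8]#[N+:2][CH-:5]/[C:6](C)=[N:4]/c1cccc(C#N)c1` gives the product `C[c:8]1[n:2][cH:5][c:6](C)[n:4]1-c1cccc(C#N)c1`.

As drawn, from left to right, this step is a ring closure of a C-imidoyl nitrile ylide to an imidazole.

What is the molecule on the left? It is an open chain of five atoms, C8, N2, C5, C6 and N4, with C8 and N4 at its two ends. C8 is joined to N2 by a triple bond, and C6 is joined to N4 by a double bond. N2 bears a formal positive charge and C5 a formal negative charge.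

What is the molecule on the right? It is a neutral imidazole, a five-membered ring with two nitrogen atoms. Its ring atoms, in sequence, are C8, N2, C5, C6 and N4. N4 is bound to three carbon atoms: C8, C6 and one carbon of the phenyl ring. N2 is bound to two, C8 and C5.

Which bonds are new, and which are gone? C8-N4 forms between the two ends of the chain, and it is the one new bond as drawn. None of the bonds of the reactant is gone. C5-C6 gains double-bond character. C8-N2 and C6-N4, drawn triple and double on the left, are ring bonds of the imidazole on the right.

The energies are electronic, in the gas phase; only the level of the energy changes: the geometries are those of B3LYP-D3(BJ)/def2-SVP; reaction energies are differences between the reactant and the product, each at its lowest located minimum. This step's reaction energy reads -59.1 kcal/mol at M06-2X/def2-TZVP and -61.6 kcal/mol at ωB97M-V/def2-TZVP: a shift of -2.5 kcal/mol. In this class, with 43 steps counted, the median shift is -1.8 kcal/mol, with eight of ten between -2.5 kcal/mol and -1.3 kcal/mol; this step, one of those counted, lies at the lower end of that span. On a further step of the class, the class's rule gives its reaction energy at ωB97M-V/def2-TZVP as the one at M06-2X/def2-TZVP less 1.8 kcal/mol, with a margin of 0.7 kcal/mol (how far the span above reaches from its median); the margin tells how well the one level can stand in for the other in this class, not how accurate either is. Applied to this step, the rule turns -59.1 kcal/mol into -60.9 kcal/mol (less 1.8 kcal/mol); the value computed at ωB97M-V/def2-TZVP is -61.6 kcal/mol; the difference, 0.7 kcal/mol, is inside the margin.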